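What has to happen to the atoms in `C=[CH:4][O:8][C:1](N)=[CH2:2]>>C=[CH:4][CH2:2][C:1](N)=[O:8]`, and how high is the barrier of this step?

C4-C2 has to be made and C4-O8 has to be broken. A carbon-carbon bond forms, a carbon-oxygen bond breaks, a carbon-oxygen single bond becomes a double bond and a carbon-carbon double bond becomes a single bond: this step and the other members of its class, steps that start from one molecule, taken from a public data set and computed anew, share this pattern of bonds. Of a structure only the changing bonds, and which of them have an atom in common, decide on membership; 10 non-hydrogen atoms is the largest member's size.

Look at the reactant as drawn. It is one open-chain molecule in which O8 bridges two alkene carbons, C4 and C1. C4 bears one hydrogen and a double bond to a terminal methylene. C1 bears an amino group and a double bond to C2, the terminal methylene of the second alkene. In this molecule C2 and C4 are linked through C1 and O8 alone, with no bond between them. At the saddle point C4, O8, C1 and C2 form a ring of four atoms. C1-O8 rises to a double bond and C1-C2 drops to a single bond. New in the product, an open-chain primary amide, are the C4-C2 bond, which makes C2 a methylene carbon bearing two hydrogens between C4 and C1, and the carbonyl group C1-O8, with O8 now bonded to C1 alone.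

B3LYP-D3(BJ)/def2-SVP, gas phase, for energies, geometries and harmonic frequencies alike; in this class one molecule passes through the saddle point, and both barriers count from the minimum at the reactant end of the path. No vibration is ever at rest; what all of them keep at absolute zero is the zero-point energy, and its change enters the barrier. With zero-point energy the barrier of this step reads 52.1 kcal/mol, in electronic energy 54.0 kcal/mol: they differ by the correction, -1.9 kcal/mol. Among 79 steps of this class the correction runs from -3.1 kcal/mol to -1.4 kcal/mol in four cases of five, with -2.3 kcal/mol as its median; the step told here lies inside that range. A margin of 0.9 kcal/mol around the electronic barrier less 2.3 kcal/mol took in at least four in five of these steps: keep it for a further step. On this step the rule predicts 51.7 kcal/mol, the calculation finds 52.1 kcal/mol, 0.4 kcal/mol away, inside the margin.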